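`CC[C:9]#[C:7][CH2:5][B:8]1OCCO1.C[CH:4]=[O:1]`

Come to the board with us, and let us draw this slowly, naming each atom as we go. We start with the ring that the reacting atoms form at the transition state, six atoms in all: O1, B8, C5, C7, C9 and C4, and back to O1. Here is the reaction as drawn: `CC[C:9]#[C:7][CH2:5][B:8]1OCCO1.C[CH:4]=[O:1]>>CC[C:9](=[C:7]=[CH2:5])[C@@H:4](C)[O:1][B:8]1OCCO1`. As drawn, from left to right, this step is a propargylboration of an aldehyde, in which the far end of the triple bond takes the carbonyl carbon over a ring of six.

Take the left side of the drawing. The boron stands in a five-membered ring of its own with two oxygen atoms and two carbons, and that ring comes through unchanged. B8 also carries the methylene carbon C5. C5 is joined to C7, and C7 is triply bonded to C9, which bears the ethyl group. In the aldehyde, C4 carries a methyl group and a hydrogen and is doubly bonded to O1.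

Around the ring, two bonds form, C9-C4 and B8-O1, and one breaks, C5-B8. As drawn, C7-C5 rises to a double bond and O1-C4 drops to a single bond. On the right side, C7 carries double bonds to both C5 and C9, and O1 links C4 to B8. The ethyl group stays on C9 and the methyl group stays on C4.

Some matters stay open: where the transition state stands, how high it is, and how the bonds share out the change. Each gets its turn on the way from the left side of the drawing to the right. We settle our terms for that walk. Unless the sentence names something else, read every energy as electronic energy at B3LYP-D3(BJ)/def2-SVP in the gas phase and every barrier as measured from the complex of the two partners. Bond orders are Wiberg bond orders in the IAO basis.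

Where on the way does the transition state lie? The transition state comes at 62% of the stretch of the path in which the bonds change. We look at C9-C4, B8-O1 and C5-B8 there: 62% into the stretch of the path in which the bonds change, the electronic energy at B3LYP-D3(BJ)/def2-SVP in the gas phase stands at 10.0 kcal/mol above the complex of the two partners; C9-C4 is 2.18 Å long (bond order 0.32), B8-O1 is 1.51 Å long (0.74), C5-B8 is 1.75 Å long (0.64).

How high is that saddle point? The calculation gives a 10.0 kcal/mol barrier at B3LYP-D3(BJ)/def2-SVP in the gas phase, in electronic energy, above the complex of the two partners. Right beside it stands a 12.4 kcal/mol barrier at ωB97M-V/def2-TZVP//B3LYP-D3(BJ)/def2-SVP in the gas phase, in electronic energy, above the complex of the two partners.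

How far have the forming and breaking bonds come at the transition state? At the transition state the three forming and breaking bonds stand, on average, at 43% of their change in bond order; under 40% counts as early and over 60% as late, so it is central; the per cent of the stretch measures something else, the place on the way.

Do the bonds change together or one after the other? Along the path C9-C4 lags behind B8-O1, and along the path C5-B8 lags behind B8-O1. For the remaining pair, along the path C9-C4 and C5-B8 change together. Bond by bond, B8-O1 reaches half of its change at 44% of the stretch of the path in which the bonds change, C9-C4 reaches half of its change at 69% of that stretch, and C5-B8 reaches half of its change at 72% of that stretch. In the calculation, along the path the bonds change in one stage.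

Then we return to C9-C4, B8-O1 and C5-B8: 99% into the stretch of the path in which the bonds change, the electronic energy at B3LYP-D3(BJ)/def2-SVP in the gas phase stands at 17.4 kcal/mol below the complex of the two partners; C9-C4 is 1.57 Å long (bond order 0.92), B8-O1 is 1.36 Å long (1.10), C5-B8 is 2.41 Å long (0.09). The point at 99% of that stretch is not the path's end: its energy stands 15.6 kcal/mol above the minimum at the product end of the path. The step has a -33.0 kcal/mol reaction energy at B3LYP-D3(BJ)/def2-SVP in the gas phase, in electronic energy, between the minima at the two ends of the path.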